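`CC(C)(c1ccoc1)[C:5]#[CH:1].C[S:3][OH:2]`

Two bonds have to be made, C5-H2 and C1-S3, and one has to be broken, O2-H2, in the reaction drawn as `CC(C)(c1ccoc1)[C:5]#[CH:1].C[S:3][OH:2]>>CC(C)(c1ccoc1)/[CH:5]=[CH:1]/[S@@:3](C)=[O:2]`. As drawn, from left to right, this step is a syn addition of a sulfenic acid to an alkyne over five centres, giving the vinyl sulfoxide. The alkyne is `[CH:1]#[C:5]C(C)(C)c1ccoc1`: its terminal carbon C1 bears one hydrogen, and its inner carbon C5 is bonded to a carbon that carries two methyl groups and a furan ring. That ring is attached through a carbon with no bond to the ring oxygen. The sulfenic acid is `C[S:3][OH:2]`, in which S3 bears a methyl group and O2, and O2 bears H2. H2 passes from O2 to C5, and S3 attaches to C1. C5-C1 drops to a double bond. O2, singly bonded to S3 in the acid, is drawn doubly bonded to it in the product, `C[S@@:3](=[O:2])/[CH:1]=[CH:5]/C(C)(C)c1ccoc1`. There C1 bears S3 and one hydrogen, C5 bears the former H2 and the substituted carbon, and S3 and that carbon stand trans across the double bond. S3 is drawn with a defined configuration. The structures are the gas-phase ones throughout, and a solvent model is laid on them in single-point calculations; the barriers told here are electronic energies, all at B3LYP-D3(BJ)/def2-SVP; the zero of every barrier is the separated molecules. This step's barrier is 7.8 kcal/mol in the gas phase and 9.7 kcal/mol in a conductor-like polarizable continuum model of toluene, a shift of +1.9 kcal/mol with the change of medium. Among the steps counted for the class, 338 in all, the shifts centre on a median of +1.8 kcal/mol, with eight of ten inside +1.4 kcal/mol to +2.1 kcal/mol; this step belongs to those counted and lies within that span. Turning to a further step of this class, the barrier in the conductor-like model of toluene is estimated as the one in the gas phase plus 1.8 kcal/mol, plus or minus 0.4 kcal/mol, the farthest that the span runs from its median; the margin speaks of the shift alone and leaves open whether the continuum model is right. Carried out on this step, the rule gives 7.8 kcal/mol plus 1.8 kcal/mol, that is 9.6 kcal/mol; the calculation in the conductor-like model of toluene gives 9.7 kcal/mol; the gap, 0.1 kcal/mol, lies inside the margin; without the 1.8 kcal/mol of the rule the gap is 1.9 kcal/mol.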